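First I look at what is drawn: `C1CC(n2cc(c3[c:3](ncnc32)[Cl:2])Br)CC1.c1ccn[n-:7]1>>[Cl-:2].[n:7]1(nccc1)-[c:3]1c2c(ncn1)n(C1CCCC1)cc2Br`. The forecaster thought first that C3 was strongly activated. In kind, the step is an attack of an anionic nucleophile on a halogen-bearing aromatic carbon.

The forecaster reasoned that C3 sat next to one ring nitrogen and para-like to the other. It reasoned that both nitrogens could take up negative charge as the new bond formed. The forecaster expected the fused pyrrole ring to work against this a little by donating density into the pyrimidine. It expected the cyclopentyl group to add slightly to that donation. The bromine should help somewhat by inductive withdrawal. The forecaster judged that its place beside C3 would also cost a penalty, since its lone pairs would face the anion. Pyrazolide was thought to be a delocalized and moderately basic anion. The forecaster reasoned that the attraction between the two partners would be partly given up before attack. It concluded that the activated ring and the anionic partner should keep the barrier down. It concluded that the delocalized nucleophile and the bromine should keep the barrier from vanishing.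

The forecaster pictured C3-N7 at the transition state as substantially formed and clearly longer than its final length. It expected Cl2-C3 to be stretched there, since C3 should have begun to pyramidalize and chloride should be starting to depart.

Now I want the height. The source of both geometries and energies is OrbMol v2, a neural network potential. Barriers count from the complex of the two partners, in gas-phase electronic energy, if nothing else is said. The computed step has a 9.2 kcal/mol barrier. The blind guess of 10.0 kcal/mol for the barrier proved 0.8 kcal/mol too high. Next I note a reaction energy that comes to -31.6 kcal/mol from one end of the path to the other, with the products together as one complex. The path began from one initial conformer.

That closes the energies. I move to the geometry. GFN2-xTB yielded the Wiberg bond orders and the charges.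

I take the new bond, C3-N7, and begin on the product side. The product has C3-N7 at 1.42 Å at the path's end. The computed saddle point has C3-N7 of length 2.01 Å in the transition structure. The forecast of 1.85 Å for C3-N7 came out 0.16 Å too short. I add a bond order of 0.38 for C3-N7.

Now I take Cl2-C3, the bond that breaks. I write down a bond order of 0.91 for Cl2-C3. The reactant has Cl2-C3 of length 1.73 Å in the path's first minimum. At the saddle point I find a Cl2-C3 distance of 1.77 Å in the transition state. The guess of 2.05 Å for Cl2-C3 came out 0.28 Å too long. The potential mimics ωB97M-V with def2-TZVPD. A correction fitted to DFT on related steps lowered the energy of the saddle point by three tenths of a kcal/mol.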